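`C[CH2:5][OH:8].CC(C)/[CH:4]=[N:7]/C>>C[CH:5]=[O:8].CC(C)[CH2:4][NH:7]C`

`C[CH2:5][OH:8].C/[N:7]=[CH:4]/c1cccnc1>>C[CH:5]=[O:8].C[NH:7][CH2:4]c1cccnc1`

The two reactions shown share their class: either one, taken from left to right as drawn, is an uncatalysed transfer of two hydrogens from an alcohol to an imine.

Both reactions have ethanol on the left-hand side, with an imine beside it that carries a methyl group on N7, and both have acetaldehyde on the right-hand side. The second molecule on the right-hand side is in each case an amine with a methyl group on N7. On the left-hand side, H5 stands on C5 and H8 on O8. The right-hand side has two new bonds, H5-C4 and H8-N7, and the bonds H5-C5 and O8-H8 are gone. C5-O8 rises to a double bond, and C4-N7 drops to a single bond. The one group that changes stands on C4. In the isopropyl member it is an isopropyl group, bonded through its central carbon. In the 3-pyridyl member it is a six-membered ring with one nitrogen, bonded through the ring carbon that is one atom removed from that nitrogen. On both sides of each reaction the group sits directly on C4, an atom whose bonds change: the imine carbon on the left-hand side, the carbon bearing the former H5 on the right-hand side. The ring nitrogen lies further off.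

Which member has the lower, that is the more negative, reaction energy is said only for differences above 1.0 kcal/mol; a reaction energy is, for both members, the difference between the separate, relaxed molecules of the two sides, left-hand side subtracted from right-hand side; the four numbers rest on the structures optimised in the gas phase; what is compared throughout is the electronic reaction energy at B3LYP-D3(BJ)/def2-SVP.

In the gas phase, -5.8 kcal/mol is computed as the reaction energy of the isopropyl member, -2.7 kcal/mol as that of the 3-pyridyl member; the two differ by 3.1 kcal/mol, with the isopropyl member the lower.

The isopropyl member's reaction energy in a conductor-like polarizable continuum model of toluene amounts to -5.5 kcal/mol, the 3-pyridyl member's to -2.7 kcal/mol; the two differ by 2.8 kcal/mol, with the isopropyl member the lower.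

Subtracting the isopropyl member's reaction energy from the 3-pyridyl member's gives the energy of a formal exchange: the 3-pyridyl member's reaction forwards, the isopropyl member's backwards.

On going from the gas phase to the conductor-like model of toluene the reaction energy of the isopropyl member shifts by +0.3 kcal/mol, the one of the 3-pyridyl member by 0.0 kcal/mol; the difference between the two changes by 0.3 kcal/mol, from +3.1 kcal/mol to +2.8 kcal/mol.

Within the class (133 counted pairs from 123 reactions), signs aside, the median is 0.3 kcal/mol for a reaction energy's shift and 0.3 kcal/mol for a difference's change, and 0.5 kcal/mol bounds the change in eight pairs out of ten; 91 pairs can be ranked in the gas phase, and in the conductor-like model of toluene the ranking is unchanged in 91, reversed in none and lost, as too close, in none; this pair was itself counted.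

On a further pair from this class, take the difference in the conductor-like model of toluene to be its value in the gas phase: within 0.5 kcal/mol of that value eight times out of ten; of the 91 ranked pairs the ranking survives in 91; in this class one reaction energy alone shifts no more than a difference changes: 0.3 kcal/mol against 0.3 kcal/mol in the median; the counts compare one setting with the other and give no verdict on the continuum model.

The rule, applied to this pair, misses by 0.3 kcal/mol, within the 0.5 kcal/mol allowed; in the gas phase as in the conductor-like model of toluene, the lower reaction energy belongs to the isopropyl member.

How often such an estimate holds was counted on some computed cases of the class; for further cases it may hold less often.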